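The hydrogen member: `O=[S@@:5]1[CH2:7][CH:8]=[CH:6][CH2:9][O:4]1>>O=[S:5]=[O:4].[CH2:7]=[CH:8][CH:6]=[CH2:9]`

The trimethylsilyl member: `C[Si](C)(C)[C:8]1=[CH:6][CH2:9][O:4][S@@:5](=O)[CH2:7]1>>C[Si](C)(C)[C:8]([CH:6]=[CH2:9])=[CH2:7].O=[S:5]=[O:4]`

Each of the two reactions drawn here, read from left to right, is a retro-hetero-Diels-Alder loss of sulfur dioxide from a sultine to a diene.

Same in both: a six-membered ring of S5, C7, C8, C6, C9 and O4, with the C8-C6 double bond inside it and a second, unlabelled oxygen on S5 outside the ring. C7 and C9 are the ring methylene carbons, C7 bonded to sulfur and C9 to oxygen. Both members break the same two bonds, C7-S5 and C9-O4, and nothing forms between atoms that were not already bonded. In the remaining links, C7-C8 rises to a double bond, C6-C9 rises to a double bond, and C8-C6 drops to a single bond. O4-S5 also rises to a double bond. The one change: the hydrogen member has a hydrogen on C8, and the trimethylsilyl member has a trimethylsilyl group there, attached through silicon. So the group sits on a reacting atom. Neither breaking bond touches C8, but C7-C8 and C8-C6 both run through it, and it is directly next to C7, the carbon that loses its bond to sulfur. Products: sulfur dioxide from both members, plus butadiene from the hydrogen member. The trimethylsilyl member gives butadiene with the group still on C8, an inner carbon of the diene.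

Electronic energy and the gas phase hold for every barrier here; for either member a barrier is the height above the reactant at its lowest located minimum; one set of geometries, from B3LYP-D3(BJ)/def2-SVP, serves both levels; at 1.0 kcal/mol or less a gap counts as too close to call.

The hydrogen member comes to a barrier of 21.5 kcal/mol at B3LYP-D3(BJ)/def2-SVP, the trimethylsilyl member to one of 19.5 kcal/mol; between the two lies a gap of 2.0 kcal/mol, the trimethylsilyl member being the lower.

The hydrogen member's barrier stands at 16.7 kcal/mol and the trimethylsilyl member's at 16.3 kcal/mol at B3LYP-D3(BJ)/def2-TZVP; the gap, 0.4 kcal/mol, is too close to call.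

Going from B3LYP-D3(BJ)/def2-SVP to B3LYP-D3(BJ)/def2-TZVP, the barrier of the hydrogen member moves by -4.8 kcal/mol, that of the trimethylsilyl member by -3.2 kcal/mol; the gap, the trimethylsilyl member's barrier less the hydrogen member's, goes from -2.0 kcal/mol to -0.4 kcal/mol: a move of 1.6 kcal/mol.

Across 240 counted pairs of 221 reactions in this class, by size, the median move is 4.4 kcal/mol for a barrier and 0.3 kcal/mol for a gap, and eight gaps of ten move by 1.0 kcal/mol or less; of the 117 pairs whose gap is called at B3LYP-D3(BJ)/def2-SVP, the order is kept at B3LYP-D3(BJ)/def2-TZVP by 105, turned round by none and too close to call for 12; this pair is one of those counted.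

For a further pair of this class, the gap at B3LYP-D3(BJ)/def2-SVP stands for the gap at B3LYP-D3(BJ)/def2-TZVP, give or take 1.0 kcal/mol in eight cases of ten; a barrier by itself moves by 4.4 kcal/mol in the median, at least twice as far as a gap (0.3 kcal/mol); none of these numbers says how accurate either level is.

Worked on this pair: a move of 1.6 kcal/mol, beyond the 1.0 kcal/mol that eight of ten keep; the trimethylsilyl member has the lower barrier at B3LYP-D3(BJ)/def2-SVP; at B3LYP-D3(BJ)/def2-TZVP the two are too close to call.

How often such an estimate holds was counted on some computed cases of the class; for further cases it may hold less often.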